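Look at the groups on the reacting atoms of `O=[C:8]1C[CH:3]=[C:7](O)[O:6]1>>O=[C:8]1C[CH:3]1[C:7](O)=[O:6]`: C8 carries a carbonyl oxygen, C7 a hydroxyl group, and C3 one hydrogen, with a methylene carbon next to it.

A carbon-carbon bond forms, a carbon-oxygen bond breaks, a carbon-oxygen single bond becomes a double bond and a carbon-carbon double bond becomes a single bond: this pattern the step shares with the other members of its class, steps that start from one molecule, all from a public data set, all recomputed alike.

For the class it counts which bonds change and which of them share an atom, nothing else in the molecule; no member has more than 10 non-hydrogen atoms.

What is the molecule on the left, then? You have a five-membered ring of C8, the methylene carbon, C3, C7 and O6. It is a cyclic ester, with C8 as its carbonyl carbon and O6 as its ring oxygen. The ring double bond joins C3 to C7, and C7 carries two oxygens, the hydroxyl group and O6.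

Which bonds change, and between which atoms? C8-C3 forms, linking the two atoms that share the methylene carbon as a neighbour. C8-O6 breaks, and the five-membered ring opens there. C7-O6 rises to a double bond, and C7-C3 drops to a single bond.

And what do you have on the right? The new ring is a three-membered one, a cyclopropanone with C8 as its ketone carbon. C3 now bears a carboxylic acid group, made up of C7, O6 and the hydroxyl group.

Geometries from B3LYP-D3(BJ)/def2-SVP; on them electronic energies in the gas phase, barriers from the minimum at the reactant end of the path.

The barrier of this step: 39.4 kcal/mol at B3LYP-D3(BJ)/def2-SVP; 40.4 kcal/mol at ωB97M-V/def2-TZVP; the move, +1.0 kcal/mol.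

For that change the class's median is +1.4 kcal/mol over 82 steps computed alike; eight of ten lie between -0.2 kcal/mol and +2.8 kcal/mol; this step lies inside that span.

The class's median move, +1.4 kcal/mol, is smaller than the allowance, so it is the allowance that counts; take the barrier at B3LYP-D3(BJ)/def2-SVP of a next step computed alike and add the median of its class; the barrier at ωB97M-V/def2-TZVP should lie within 1.6 kcal/mol of that: of the steps counted, eight of ten or more bear that out.

Taken as it is, this step's barrier at B3LYP-D3(BJ)/def2-SVP misses the one at ωB97M-V/def2-TZVP by 1.0 kcal/mol; the sum with the median, 40.8 kcal/mol, is 0.4 kcal/mol off, within the allowance.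

This step is itself among the 82 steps counted.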